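`NC[CH:6](O)[N+:9]#[C-:8]`

C6-C8 forms and C6-N9 breaks in the reaction `NC[CH:6](O)[N+:9]#[C-:8]>>NC[CH:6](O)[C:8]#[N:9]`. A class here gathers steps in which the same bonds change; in this step a carbon-carbon bond forms and a carbon-nitrogen bond breaks; its fellow members are steps that start from one molecule, from a public data set, recomputed here. Membership goes by the changing bonds and by which of them share an atom, not by what else the molecule bears; the largest member has 10 non-hydrogen atoms.

The reactant, `NC[CH:6](O)[N+:9]#[C-:8]`, is an isocyanide built on a two-carbon chain. C6 is a saturated carbon with four substituents: a hydrogen atom, a hydroxyl group, an aminomethyl group and the isocyano group, which is attached through its nitrogen, N9. N9 carries a formal positive charge and is joined by a triple bond to the terminal carbon C8, which carries a formal negative charge and bears no other substituent. C6 and C8 are linked through N9 alone, as a one-atom bridge. The primary amino group stands on the unlabelled methylene carbon next to C6. The product, `NC[CH:6](O)[C:8]#[N:9]`, is a nitrile: the new C6-C8 bond attaches the cyano group to C6 through its carbon, N9 is now the terminal atom, bonded to C8 alone, and neither C8 nor N9 carries a formal charge.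

Barriers from the minimum at the reactant end of the path, in electronic energy, in the gas phase, on geometries optimised at B3LYP-D3(BJ)/def2-SVP. This step's barrier reads 36.0 kcal/mol at M06-2X/def2-TZVP and 34.4 kcal/mol at ωB97M-V/def2-TZVP, a move by -1.6 kcal/mol. Among the 155 steps of its class computed alike the median move is -0.4 kcal/mol; between -1.3 kcal/mol and +1.2 kcal/mol lie eight of ten: this step lies under the lower end of that span. A small median move, -0.4 kcal/mol: the allowance is what to mind; for a next step computed alike expect the barrier at ωB97M-V/def2-TZVP within 1.6 kcal/mol of its barrier at M06-2X/def2-TZVP plus the class's median: the sum lay that near in eight of ten or more of the steps counted. If nothing is added, this step's barrier at M06-2X/def2-TZVP is 1.6 kcal/mol off the one at ωB97M-V/def2-TZVP; the sum with the median, 35.6 kcal/mol, is 1.2 kcal/mol off, within the allowance; the allowance is the greater distance from the median to an end of the span, so a step past the end nearer the median may still lie within it. This step is itself among the 155 steps counted.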